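`CC[n:6]1[n:3][c:7](-c2ccc(C(C)=O)cc2)[o:1][c:8]1=O`

An ethyl group sits on N6 of the five-membered ring, and a benzene ring carrying an acetyl group sits on C7. C8 bears the ring's carbonyl oxygen and lies between O1 and N6. N3 links N6 to C7, and O1 links C7 to C8.

The step as drawn is `CC[n:6]1[n:3][c:7](-c2ccc(C(C)=O)cc2)[o:1][c:8]1=O>>CC[N-:6][N+:3]#[C:7]c1ccc(C(C)=O)cc1.O=[C:8]=[O:1]`.

As drawn, from left to right, this step is a loss of carbon dioxide from a 1,3,4-oxadiazol-2(3H)-one to a nitrile imine.

C7-O1 and N6-C8 break, and no bond forms.

Which of the two bonds should go first? From the structures one would expect C7-O1 to break ahead of N6-C8. The forecaster reasoned that the aryl ring and the lone pair on N3 would stabilize positive character at C7. The forecaster thought that O1 would bear the negative charge comfortably. Breaking N6-C8 first should put positive character on C8, and the two remaining oxygens could stabilize that less well.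

What should the path look like as a whole, and what should it cost? The forecaster judged that the transition state would be central. It concluded that the path would run in one concerted stage. The forecaster reasoned that the barrier would be the cost of stretching the two bonds, since no bond would form.

Now the path itself. Energies are given in electronic energy at B3LYP-D3(BJ)/def2-SVP in the gas phase, unless something else is named, and a barrier is counted from the minimum at the reactant end of the path, and by bond order is meant the Wiberg bond order in the IAO basis.

The bonds to watch are C7-O1 and N6-C8. 1% into the stretch of the path in which the bonds change, the electronic energy at B3LYP-D3(BJ)/def2-SVP in the gas phase stands at 13.7 kcal/mol above the minimum at the reactant end of the path; C7-O1 is 1.50 Å long (bond order 0.96), N6-C8 is 1.38 Å long (1.11).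

Do these two bonds change together, or one after the other? The blind forecast that C7-O1 would change before N6-C8 along the path holds: along the path N6-C8 lags behind C7-O1. C7-O1 is half changed at 28% of the stretch of the path in which the bonds change, and N6-C8 is half changed at 57% of that stretch.

Next, the same pair once more, C7-O1 and N6-C8. 50% into the stretch of the path in which the bonds change, the electronic energy at B3LYP-D3(BJ)/def2-SVP in the gas phase stands at 54.5 kcal/mol above the minimum at the reactant end of the path; C7-O1 is 2.40 Å long (bond order 0.16), N6-C8 is 1.62 Å long (0.67). The point at 50% of that stretch is not the path's end: its energy stands 12.0 kcal/mol above the minimum at the product end of the path. The step carries a reaction energy of 42.5 kcal/mol in electronic energy between the minima at the two ends of the path at B3LYP-D3(BJ)/def2-SVP in the gas phase.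

Where does the transition state lie? The transition state lies at 55% of the stretch of the path in which the bonds change. The blind forecast that the transition state would be central does not hold: the two breaking bonds have made 68% of their change in bond order at the transition state, on average: by that measure (under 40% early, over 60% late) it is late; where it lies on the way, in per cent of the stretch, is another measure.

Now the shape of the path. The blind forecast that the path would run in one stage holds: the path has a single stage.

How high is the barrier? The calculation gives a barrier of 61.0 kcal/mol in electronic energy above the minimum at the reactant end of the path at ωB97M-V/def2-TZVP//B3LYP-D3(BJ)/def2-SVP in the gas phase. Beside it stands a barrier of 54.7 kcal/mol in electronic energy above the minimum at the reactant end of the path at B3LYP-D3(BJ)/def2-SVP in the gas phase. The blind forecast of 38.0 kcal/mol for the barrier in electronic energy above the minimum at the reactant end of the path at B3LYP-D3(BJ)/def2-SVP in the gas phase was 16.7 kcal/mol too low.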